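`CO[C:8](=[O:5])[CH-:1][N+:6]#[C:4]c1ccccc1>>CO[c:8]1[o:5][c:4](-c2ccccc2)[n:6][cH:1]1`

`CO[C:8](=[O:5])[CH-:1][N+:6]#[C:4]c1ccc(F)cc1>>CO[c:8]1[o:5][c:4](-c2ccc(F)cc2)[n:6][cH:1]1`

Each of the two reactions drawn here, read from left to right, is a ring closure of a C-acyl nitrile ylide to an oxazole.

In the phenyl member and the 4-fluorophenyl member alike, the reacting chain is the same: a methyl ester whose carbonyl carbon C8 carries the oxygen O5 and is joined to C1, a carbon with one hydrogen and a formal negative charge. C1 is bonded to N6, which bears a formal positive charge and is triply bonded to C4, and C4 carries the aryl ring. Each reactant is a neutral molecule with these two opposite charges on neighbouring atoms. In both reactions the carbonyl oxygen O5 attacks C4, and C4-O5 forms; this is the one new bond, and no bond is drawn as breaking. In the same step C8-O5 drops to a single bond, C1-C8 rises to a double bond, and the triple bond C4-N6 becomes a double bond. The one group changed is the aryl ring on C4, an atom that gains a bond: the phenyl member has an unsubstituted ring there, and the 4-fluorophenyl member has a fluorine atom on the ring carbon opposite the point of attachment, further off from the reacting atoms. Each product is an oxazole, a ring of five atoms with one oxygen and one nitrogen, and it carries a methoxy group and the aryl group of its reactant.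

The kind of energy and the level stay the same throughout: electronic energy, at B3LYP-D3(BJ)/def2-SVP; each structure is the one optimised in the gas phase, with the solvent model added by a single-point calculation; at 1.0 kcal/mol or less a gap counts as too close to call; the two barriers have the same kind of zero: the reactant at its lowest located minimum.

The phenyl member comes to a barrier of 6.6 kcal/mol in the gas phase, the 4-fluorophenyl member to one of 7.1 kcal/mol: the two lie 0.5 kcal/mol apart, too close to call.

In a conductor-like polarizable continuum model of acetonitrile one finds a barrier of 8.2 kcal/mol for the phenyl member and of 9.3 kcal/mol for the 4-fluorophenyl member; the gap is 1.1 kcal/mol, and the lower barrier is the phenyl member's.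

The barriers move by +1.6 kcal/mol for the phenyl member and by +2.2 kcal/mol for the 4-fluorophenyl member between the gas phase and the conductor-like model of acetonitrile; the gap between the two, counted as the 4-fluorophenyl member's barrier less the phenyl member's, changes from +0.5 kcal/mol to +1.1 kcal/mol, by 0.6 kcal/mol.

Across 39 counted pairs of 40 reactions in this class, the same change of medium moves a barrier by 1.4 kcal/mol in the median and a pair's gap by 0.5 kcal/mol, sizes without sign; eight of ten gaps move by 1.1 kcal/mol or less; among the 22 pairs with a called gap in the gas phase the order is the same in the conductor-like model of acetonitrile for 14, the other way round for none and too close to call for 8; the count takes in this pair too.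

With a further pair of the class in view, the gap in the gas phase carries over to the conductor-like model of acetonitrile as it is, within 1.1 kcal/mol in eight cases of ten; a single barrier is another matter: its median move, 1.4 kcal/mol, is at least twice the gap's, 0.5 kcal/mol; how true the continuum model is lies outside these numbers.

This pair's own move of the gap, 0.6 kcal/mol, lies within the 1.1 kcal/mol that covers eight cases of ten; in the gas phase the two are too close to call; in the conductor-like model of acetonitrile the phenyl member has the lower barrier.

How often such an estimate holds was counted on some computed cases of the class; for further cases it may hold less often.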